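`[CH2:5]1[O:2][CH2:4][CH2:1][CH:3]([C@:6]2(N=C(N)C(=N2)C)c2cc(ccc2)-c2cc(ccc2)OC)[CH2:7]1`

A methoxy-bearing benzene ring is bonded to a second benzene ring, which is bonded to C6, a quaternary carbon of a diaza ring, and C6 is in turn bonded to C3 of a saturated ether ring: `[CH2:5]1[O:2][CH2:4][CH2:1][CH:3]([C@:6]2(N=C(N)C(=N2)C)c2cc(ccc2)-c2cc(ccc2)OC)[CH2:7]1`. What happens here is a tetrahydropyran ring leaving its chair. The moving atoms are C1-C4-O2-C5-C7-C3, with O2 opposite C3 and the whole aryl-bearing diaza unit attached at C3 through C6. The neural network potential OrbMol v2 gave both energies and geometries.

The forecaster began from the familiar cost of taking a saturated ring out of its chair, with the twist-boat well above the chair and the crossing point above that. O2 carried no hydrogens and its carbon-oxygen bonds were short, which was judged to remove some eclipsing at the crossing point while tightening the ring, leaving the net change from the all-carbon ring small, perhaps slightly upward for the end form. The key substituent was taken to be the very bulky quaternary C6 on C3, comfortable at the start though still gauche to the hydrogens on C1 and C7. With C3 opposite O2, the group seemed too remote from the oxygen for any strong polar influence. In the twist-boat it was expected to stay pseudo-equatorial, clear of flagpole contacts, while the flexing ring relieved a little of the crowding around C3. The crossing point demanded torsion around C3 or neighbouring bonds, and the group's slight resistance to flattening suggested a barrier that was normal or marginally higher. The biaryl and methoxy parts were treated as spectators, leaving ordinary values for a ring of this kind as the forecast.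

In the chair, C6 on C3 is equatorial. The potential approximates ωB97M-V in def2-TZVPD. Every bond of the drawing persists through the step, and only the torsions around the ether ring change. The two minima are a chair and a twist-boat. Gas-phase electronic energy is meant, counted from the starting form. The chair passes over a 10.5 kcal/mol barrier on its way to the twist-boat. The path began from one starting conformer. The end lies 5.2 kcal/mol above the start. The twist-boat then faces 5.3 kcal/mol for the reverse step. The total pucker of the ring is 0.56 Å in the chair, 0.59 Å in the transition structure and 0.78 Å in the twist-boat. The step stops short of the opposite chair, which was not computed. For the barrier the guess, 10.5 kcal/mol, equals what was computed. For end minus start the guess came to 5.5 kcal/mol, 0.3 kcal/mol too high.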